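What could the forecaster see? Only the drawn structures, the list of bonds that change, the method and the medium. It saw no energy, no length, no bond order. I go through the same material myself.

The reactant is `N[CH:2]([C:7](=O)O)/[C:3](O)=[CH:6]\N`. C2 carries an amino group and the carboxyl carbon C7. C3 carries the hydroxyl group and is doubly bonded to C6. C6 carries the second amino group. The product is `N/[CH:2]=[C:3](\O)[CH:6](N)[C:7](=O)O`. There C7 sits on C6, and the double bond lies between C2 and C3. So the bookkeeping is short. C7-C2 breaks. C6-C7 forms. C6-C3 drops to a single bond. C3-C2 rises to a double bond. The reacting atoms C2, C3, C6 and C7 form a ring of four atoms at the saddle point.

Now the forecast. The forecaster reasoned that both terminal carbons bear the same substituent and that the two sides should differ hardly at all in energy. From this it expected a transition state placed centrally. The forecaster pictured C7 bridging the two terminal carbons, and it expected both changing carbon-carbon bonds to be strongly stretched. The two lengths should be almost equal, the forecaster thought, with the forming one expected to be slightly the longer. On the barrier, the forecaster argued that a thermal shift of a carbon over a three-carbon unit would be electronically unfavourable. The forecaster thought that the two amino groups and the hydroxyl group could polarise the bridged arrangement, and that this should take something off the barrier.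

I turn to the geometry. The calculation puts C7-C2 at 1.74 Å and C6-C7 at 1.77 Å at the transition state. I set the two lengths side by side: C7-C2 at the transition state, 1.74 Å, and C6-C7, 1.77 Å, are about the same.

Next I want bond orders, and for them a convention: charges are IAO charges and bond orders are Wiberg bond orders in the IAO basis, at B3LYP-D3(BJ)/def2-SVP on the data set's geometries. For the two bonds to the carboxyl carbon the calculation gives a C7-C2 bond order of 0.62 at the transition state and a C6-C7 bond order of 0.64. The backbone of three carbons shows a C6-C3 bond order of 1.05 and a C3-C2 bond order of 1.08. On how much each bond to C7 has changed: C7-C2 has made 33% of its change in bond order, and C6-C7 has made 68% of its change in bond order. One comparison of the two: at the transition state, C7-C2 is less advanced than C6-C7. Then the mean: on average the two forming and breaking bonds stand at 50% of their change in bond order at the transition state. I also check the charges, where the calculation gives 0.47 e on C7, -0.11 e on C6 and -0.13 e on C2.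

Now the energies, and again a convention comes before them: barriers are counted from the reactant as the data set optimised it on its own; unless something else is named they are given in electronic energy, in the gas phase, at B3LYP-D3/TZVP. The RGD1 data set gives the energies, at B3LYP-D3/TZVP; ours, on the set's geometries, are the bond orders and charges, at B3LYP-D3(BJ)/def2-SVP; the set assigned the saddle point to this reaction with a trained classifier, and it reports no path followed from it at a DFT level. The data set lists this step in the opposite direction: the side told here as the reactant is the one that it lists as the product, and the barrier told here is counted from the data set's own energies of the saddle point and of that side.

How high is the saddle point? The calculation gives a barrier of 61.8 kcal/mol in electronic energy at B3LYP-D3/TZVP in the gas phase (above the reactant as the data set optimised it on its own). Between the two sides the calculation gives a -4.9 kcal/mol reaction energy in electronic energy at B3LYP-D3/TZVP in the gas phase (between the molecules of the two sides, each as the data set optimised it on its own). For the way back the calculation gives a reverse barrier of 66.7 kcal/mol in electronic energy at B3LYP-D3/TZVP in the gas phase (above the product as the data set optimised it on its own).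

I take the verdicts one by one. On the position of the saddle point: the blind forecast that the transition state would be central holds: the saddle point is central. On the breaking bond: the blind forecast of 2.10 Å for C7-C2 at the transition state came out 0.36 Å too long. On the forming bond: the forecast of 2.15 Å for C6-C7 came out 0.38 Å too long. On the barrier: the blind forecast of 42.0 kcal/mol for the barrier in electronic energy at B3LYP-D3/TZVP in the gas phase (above the reactant as the data set optimised it on its own) came out 19.8 kcal/mol too low.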